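Two bonds have to break in `CC(C)[C@]1(C)C[C@@H:3]2[CH:2]=[N:6][C@@:5]1(C)[N:8]=[N:1]2>>CC(C)[C@]1(C)C[CH:3]=[CH:2][N:6]=[C:5]1C.[N:1]#[N:8]`: C5-N8 and N1-C3. As drawn, from left to right, this step is a retro-Diels-Alder loss of dinitrogen from the bicyclic adduct of an azine and an alkene.

I walk round the adduct atom by atom, as I do with any drawing. From C3 the path runs through C2 and N6 to C5, then back through N8 and N1 to C3, and that closes a six-membered ring. A third link joins C3 and C5, the two bridgeheads: a methylene group attached to C3, and a quaternary carbon attached to C5 and to that methylene group. Each bridge therefore holds two atoms. One is the carbon-nitrogen double bond C2-N6, one is the nitrogen-nitrogen double bond N8-N1, and one is the pair of carbons.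

Now the groups at the reacting atoms. C5 carries a methyl group and stands next to the quaternary carbon, which bears another methyl group and an isopropyl group. C3 carries one hydrogen and stands next to the methylene group. C2 carries one hydrogen. N6, N8 and N1 carry nothing beyond their ring bonds. So C5-N8 ends at a carbon with a methyl group on it, and N1-C3 ends at a carbon with a hydrogen on it.

Next, the bookkeeping. The drawing joins no pair of atoms that was apart in the adduct. With C5-N8 and N1-C3 gone, N1 and N8 leave as dinitrogen, and N8-N1 rises to a triple bond. In the same step C5-N6 rises to a double bond, C3-C2 rises to a double bond, and C2-N6 drops to a single bond.

What stays behind is a six-membered ring with one nitrogen in it: C3, C2, N6, C5, the quaternary carbon and the methylene group. C2-N6 now links its two double bonds. C5 keeps its methyl group, and the quaternary carbon keeps its methyl and isopropyl groups. The adduct has three stereocentres as drawn, at C3, C5 and the quaternary carbon, and the quaternary carbon remains the one stereocentre in the ring product.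

At B3LYP-D3(BJ)/def2-SVP in the gas phase: electronic energies, counted from the minimum at the reactant end of the path; a bond's progress is the share made of its change in Wiberg bond order between the path's two ends. 6.3 kcal/mol up to the saddle point, -35.9 kcal/mol from end to end of the path. At the saddle point C5-N8 measures 1.82 Å (bond order 0.57) and N1-C3 measures 1.82 Å (bond order 0.59). The 376 steps of its class, computed alike, have a median of 39% for how far the two breaking bonds have come at the saddle point, and eight of ten lie between 36% and 42%; here it is 37% on the mean: this step lies at the lower edge of that span, within a point of its end. These steps split at their median reaction energy, -35.3 kcal/mol: the more downhill half has its saddle points at a median of 38%, the other half at 39%: within a point of each other: in this class the two halves do not part; this step is of the more downhill half. Beside two other classes computed alike, from the most downhill on, each with its median reaction energy and the median of how far the bonds have come at its saddle points: this step's class, 376 steps: -35.3 kcal/mol, 39%; a Diels-Alder reaction of a 2-pyrone with an alkene, 181 steps: -14.4 kcal/mol, 40%; a 1,5-electrocyclisation of a vinyldiazo compound to a 3H-pyrazole, 81 steps: -4.2 kcal/mol, 41%. On a next step of this step's class allow for 3 points to either side of the class's median: eight of ten or more of its steps lie within that. At the more reliable ωB97M-V/def2-TZVP the median reaction energy for the Diels-Alder reaction of a 2-pyrone with an alkene would be about -21 kcal/mol in place of -14.4 kcal/mol. At ωB97M-V/def2-TZVP the median reaction energy for the 1,5-electrocyclisation of a vinyldiazo compound to a 3H-pyrazole would be about -11 kcal/mol in place of -4.2 kcal/mol.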